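Look at the reactant with me before any energy comes up: `C[O:2][C@H:5](N)[O:6][C:7]#N`. What sits on C5? It carries four different things: a hydrogen, an amino group, the methoxy oxygen O2 and the oxygen O6. And what hangs on O6? The carbon C7 of a cyano group, which is triply bonded to its nitrogen. O2 bears a methyl group on its other side.

Now read the products, `N[CH:5]=[O:6]` and `C[O:2][C:7]#N`. The amino group and the hydrogen stay on C5, and O6 stays there too. The methoxy oxygen ends up on C7. You can list the changes from the drawings alone. C5-O2 breaks. O6-C7 breaks. O2-C7 forms. C5-O6 rises to a double bond. In effect the cyano carbon is handed from one oxygen to the other, and one molecule becomes two.

How are the reacting atoms arranged at the saddle point? O2, C5, O6 and C7 form a ring of four atoms there.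

You now have two questions. How high is the barrier for this exchange, and how does the number depend on the level at which the energy is evaluated? You need a convention for that: the level is B3LYP-D3(BJ)/def2-SVP in the gas phase and the energies are given in electronic energy, unless something else is named; a barrier is counted from the minimum at the reactant end of the path. The saddle point and the minima on both sides of it were optimised at that level, and every other level is a single-point energy on those structures.

Start with the geometry's own level, where the calculation finds a 52.3 kcal/mol barrier in electronic energy above the minimum at the reactant end of the path at B3LYP-D3(BJ)/def2-SVP in the gas phase. The energy change across the step comes out as a -11.6 kcal/mol reaction energy in electronic energy between the minima at the two ends of the path at B3LYP-D3(BJ)/def2-SVP in the gas phase.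

What happens when the dispersion correction is left off and the basis set is kept? You then get a 52.5 kcal/mol barrier in electronic energy above the minimum at the reactant end of the path at B3LYP/def2-SVP//B3LYP-D3(BJ)/def2-SVP in the gas phase. As for the shift, set against B3LYP-D3(BJ)/def2-SVP, B3LYP/def2-SVP//B3LYP-D3(BJ)/def2-SVP moves the barrier, counted from the minimum at the reactant end of the path, by 0.2 kcal/mol, which counts as about the same, both in electronic energy in the gas phase. For the step as a whole this level has a -12.4 kcal/mol reaction energy in electronic energy between the minima at the two ends of the path at B3LYP/def2-SVP//B3LYP-D3(BJ)/def2-SVP in the gas phase.

Now take the third level, which differs in both functional and basis set. Here the result is a 54.4 kcal/mol barrier in electronic energy above the minimum at the reactant end of the path at ωB97M-V/def2-TZVP//B3LYP-D3(BJ)/def2-SVP in the gas phase. Between the two ends of the path it yields a -8.5 kcal/mol reaction energy in electronic energy between the minima at the two ends of the path at ωB97M-V/def2-TZVP//B3LYP-D3(BJ)/def2-SVP in the gas phase. And which way does the barrier shift? Set against B3LYP-D3(BJ)/def2-SVP, ωB97M-V/def2-TZVP//B3LYP-D3(BJ)/def2-SVP raises the barrier, counted from the minimum at the reactant end of the path, by 2.1 kcal/mol, both in electronic energy in the gas phase.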